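`O=[C:2]=[CH:4]F.CC(C)(C)C[CH:5]=[O:8]>>CC(C)(C)C[C@@H:5]1[C@H:4](F)[C:2](=O)[O:8]1`

`C[CH:4]=[C:2]=O.CC(C)(C)C[CH:5]=[O:8]>>CC(C)(C)C[C@H:5]1[C@@H:4](C)[C:2](=O)[O:8]1`

The two reactions drawn here belong to one class: read from left to right, each is a [2+2] cycloaddition of a ketene with a carbonyl compound to a beta-lactone.

Both reactions use the same aldehyde and join it to a ketene through the same labelled atoms. In the aldehyde, C5 is the carbonyl carbon and O8 its oxygen, and a methylene group links C5 to a tert-butyl group. In each ketene, C2 is the central carbon, doubly bonded to C4 on one side and to an unlabelled oxygen on the other. Two bonds form in each reaction: C4-C5 and C2-O8. C4-C2 drops to a single bond, and C5-O8 drops to a single bond. The one group that differs stands on C4, beside a hydrogen: the fluoro member has a fluorine atom there, the methyl member a methyl group. This group therefore sits directly on a reacting carbon, an atom that gains a bond. Each product is a four-membered lactone ring of one oxygen and three carbons. The ring runs through O8, C2, C4 and C5. C2 keeps its unlabelled oxygen as the lactone carbonyl, C4 keeps the varied group, and C5 keeps the methylene-linked tert-butyl group. C4 and C5 are stereocentres in both products.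

A gap is called only where it is larger than 1.0 kcal/mol; the numbers compared are electronic energies in the gas phase; the two barriers have one kind of zero: the separated molecules; the energies at both levels rest on the geometries optimised at B3LYP-D3(BJ)/def2-SVP.

The barriers at B3LYP-D3(BJ)/def2-SVP are 12.8 kcal/mol for the fluoro member and 18.9 kcal/mol for the methyl member; the fluoro member's is the lower by 6.1 kcal/mol.

The fluoro member's barrier stands at 18.9 kcal/mol and the methyl member's at 23.2 kcal/mol at ωB97M-V/def2-TZVP; between the two lies a gap of 4.3 kcal/mol, the fluoro member being the lower.

Between B3LYP-D3(BJ)/def2-SVP and ωB97M-V/def2-TZVP the two barriers move by +6.1 kcal/mol (the fluoro member) and +4.3 kcal/mol (the methyl member); the methyl member's barrier less the fluoro member's makes a gap of +6.1 kcal/mol before the change and of +4.3 kcal/mol after, a move of 1.8 kcal/mol.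

For the 461 pairs counted in this class, which 357 reactions make up, the median size of a barrier's move is 4.7 kcal/mol, that of a gap's move 0.7 kcal/mol; 1.5 kcal/mol or less holds for eight of ten gaps; 338 of the pairs have a gap that is called at B3LYP-D3(BJ)/def2-SVP: at ωB97M-V/def2-TZVP the order is kept in 306 of these, turned round in 4 and too close to call in 28; this pair is among those counted.

For a further pair of this class, carry the gap over from B3LYP-D3(BJ)/def2-SVP to ωB97M-V/def2-TZVP unchanged and allow 1.5 kcal/mol, which covers eight cases of ten; a single barrier is another matter: its median move, 4.7 kcal/mol, is at least twice the gap's, 0.7 kcal/mol; these numbers are on the change of level alone, not on how true either level is.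

This pair's own move of the gap, 1.8 kcal/mol, lies beyond the 1.5 kcal/mol of eight in ten; the order of the two holds, with the fluoro member the lower at B3LYP-D3(BJ)/def2-SVP as at ωB97M-V/def2-TZVP.

How often such an estimate holds was counted on some computed cases of the class; for further cases it may hold less often.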